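This case is best read from the groups on its reacting atoms. In `CCC(=O)[N-:8][N+:9](C)=[CH2:2]`, N8 bears the formal negative charge and sits directly on the carbonyl carbon of a propanoyl group, while its neighbour N9 bears the formal positive charge, a methyl group and a double bond to the methylene carbon C2. In `N#CC[C:7]#[CH:5]`, the triple bond C5-C7 stands at the end of the chain: C5 carries a hydrogen, and C7 carries a cyanomethyl group, whose cyano group stands one methylene away from the alkyne. The product as drawn is `CCC(=O)[N:8]1[N:9](C)[CH2:2][CH:5]=[C:7]1CC#N`. The step drawn here, read from left to right, is a 1,3-dipolar cycloaddition of an azomethine imine to an alkyne.

Comparing the two sides, two bonds form, C2-C5 and N8-C7. C2-N9 drops to a single bond, and C5-C7, drawn triple on the left, is drawn double on the right. The product holds a five-membered ring made of two nitrogens and three carbons. Both formal charges are gone on the right. The propanoyl group stays on N8 and the methyl group on N9. The ring carbon C7 keeps the cyanomethyl group and is bonded to N8, and C5 keeps its hydrogen and is bonded to C2.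

The drawings give the connections; heights and positions along the path belong to the calculation. Unless something else is named, barriers are counted from the complex of the two partners and given in electronic energy, in the gas phase, at B3LYP-D3(BJ)/def2-SVP. The charges are IAO charges and the bond orders are of Wiberg's kind, in the IAO basis. The atoms to watch are the pairs C2 and C5, and N8 and C7. Once 3% of the stretch of the path in which the bonds change lies behind, the electronic energy at B3LYP-D3(BJ)/def2-SVP in the gas phase has come to 4.5 kcal/mol above the complex of the two partners; C2-C5 measures 2.69 Å (bond order 0.07), N8-C7 measures 2.64 Å (0.05).

Where does the transition state lie? 31% of the stretch of the path in which the bonds change lies before the transition state. How far have the two forming bonds come at that point? Early or late is judged here by the bond orders: on average the two forming bonds have come 24% of their way at the transition state (early under 40%, late over 60%), which makes it early; the place on the way, in per cent of the stretch, is a second measure. And how high does the transition state stand? The calculation gives a barrier of 9.4 kcal/mol in electronic energy above the complex of the two partners at B3LYP-D3(BJ)/def2-SVP in the gas phase. Beside it stands a barrier of 11.3 kcal/mol in electronic energy above the complex of the two partners at ωB97M-V/def2-TZVP//B3LYP-D3(BJ)/def2-SVP in the gas phase. The path has a single stage.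

Beyond the saddle point, the atoms to look at are again C2, C5, N8 and C7. Once 76% of the stretch of the path in which the bonds change lies behind, the electronic energy at B3LYP-D3(BJ)/def2-SVP in the gas phase has come to 28.3 kcal/mol below the complex of the two partners; C2-C5 measures 1.67 Å (bond order 0.91), N8-C7 measures 1.81 Å (0.75). The path goes on beyond the point at 76% of that stretch: the energy there is still 36.0 kcal/mol above the minimum at the product end of the path. The step has a reaction energy of -64.3 kcal/mol in electronic energy between the minima at the two ends of the path at B3LYP-D3(BJ)/def2-SVP in the gas phase.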